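Notes to self on the allyl selenoxide step, `C[Se@@:3]([CH2:6][CH:2]=[CH2:4])=[O:7]>>C[Se:3][O:7][CH2:4][CH:2]=[CH2:6]`. Start with what is drawn. Se3 carries a methyl group, the oxygen O7 and the methylene C6. C6 is joined to C2, and C2 is doubly bonded to the terminal methylene C4. Nothing else sits on the allyl chain. In the product `[CH2:6]=[CH:2][CH2:4][O:7][Se:3]C` the oxygen is bonded to C4 and selenium has let go of carbon C6. So C4-O7 forms and C6-Se3 breaks. C4-C2 and Se3-O7 each drop to a single bond, and C2-C6 rises to a double bond. Se3, C6, C2, C4 and O7 are the five reacting atoms, so the transition state is a five-membered ring.

What would one guess with only the drawing in hand? The forecaster reasoned that the selenium-carbon bond should be weak and the oxygen a good nucleophile. It expected the product to profit from a strong carbon-oxygen single bond, so the barrier should be easy to cross. The forecaster pictured a saddle point where the new carbon-oxygen contact would still be long and the selenium-carbon bond would be stretched. The forecaster judged that the soft breaking bond would give up bond order readily, and it thought that the breaking side would be further along than the forming side.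

Now the geometry. The calculation gives C4-O7 at 2.12 Å and C6-Se3 at 2.49 Å at the transition state. For reference, the endpoints of the path have C6-Se3 measuring 2.04 Å at the reactant end of the path and C4-O7 measuring 1.43 Å at the product end of the path. On the forming bond, the blind forecast of 2.05 Å for C4-O7 at the transition state came out 0.07 Å too short, which counts as a hit. On the breaking bond, the forecast of 2.35 Å for C6-Se3 came out 0.14 Å too short, which counts as a hit.

How far has each bond come? A convention to remember: by bond order is meant the Wiberg bond order in the IAO basis, by charge the IAO charge, at B3LYP-D3(BJ)/def2-SVP. By the calculation, C4-O7 stands at 32% of its change in bond order at the transition state, and C6-Se3 stands at 46% of its change in bond order. On the two bonds side by side: the blind forecast that C6-Se3 would be further along than C4-O7 at the transition state has the numbers leaning its way: they put C6-Se3 ahead, though not by enough on every measure for a firm call. The calculation also gives a synchronicity of 0.83 at the transition state, and the path runs in one stage. As for where the saddle point lies, the saddle point is early.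

Where does the charge go? For selenium the calculation gives Se3 with a charge of 1.08 e at the reactant end of the path and Se3 with a charge of 0.76 e at the transition state. For oxygen it gives O7 with a charge of -0.86 e at the reactant end of the path and O7 with a charge of -0.72 e at the transition state.

Last, the energies. Convention: energies are given in electronic energy at ωB97M-V/def2-TZVP//B3LYP-D3(BJ)/def2-SVP in the gas phase, unless something else is named, and a barrier is counted from the reactant at its lowest located minimum. The step ends at a reaction energy of -13.8 kcal/mol in electronic energy between the separate, relaxed molecules of the two sides at ωB97M-V/def2-TZVP//B3LYP-D3(BJ)/def2-SVP in the gas phase. The climb comes out in the calculation as a barrier of 17.5 kcal/mol in electronic energy above the reactant at its lowest located minimum at ωB97M-V/def2-TZVP//B3LYP-D3(BJ)/def2-SVP in the gas phase. On the height, the blind forecast of 14.0 kcal/mol for the barrier in electronic energy above the reactant at its lowest located minimum at ωB97M-V/def2-TZVP//B3LYP-D3(BJ)/def2-SVP in the gas phase came out 3.5 kcal/mol too low.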